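Two drawings, read before anything is believed: `C=[C:13](C)[CH:3](C)[CH2:6][O:7]O>>C[CH:3]=[CH2:6].C=[C:13](C)[O:7]O` as the first reaction and `CC(N)[CH2:11][NH:10][CH:4](C)[CH:2](C)C>>C[C@H](N)/[CH:11]=[NH+:10]/[CH-:4]C.C[CH2:2]C` as the second reaction. Between the unsaturated hydroperoxide that splits into propene and a shorter hydroperoxide and the diamine that passes a hydrogen along its chain and comes apart into propane and a charge-separated fragment, which has the higher barrier, and does the gap between the two keep its size from electronic energy through to free energy?

Begin with the left side of the first reaction and count what is actually there. It is one neutral molecule of six carbons and two oxygens. A methylene carbon is doubly bonded to C13, and C13 also carries a methyl group. C13 is joined to C3, a carbon with one hydrogen and a methyl group of its own. C3 is joined to C6, a methylene carbon, and C6 is joined to O7. O7 is bonded to a second oxygen, and that oxygen ends in a hydrogen: a hydroperoxide group. The whole molecule is an open chain with a branch at C13 and another at C3, and no ring is drawn anywhere in it.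

Now test the right side against that chain. C13-O7 forms, between atoms that sit three bonds apart on the left. C3-C13 breaks. C6-O7 breaks. C3-C6 rises to a double bond. So one bond forms and two break, and at the transition state the reacting atoms form a ring of four atoms: C13, C3, C6 and O7. One product is propene, which is C3 with its methyl group, doubly bonded to C6. The other product is C13 with its methyl group and its methylene partner, and C13 now bears the hydroperoxide group through O7. The oxygen pair has changed carbons, and the carbon skeleton has been cut into two pieces of three carbons each. Check the hydrogens one atom at a time: each of them stays on the atom that carried it at the start, and the double bond to C13 is drawn on both sides.

The left side of the second reaction is also one neutral molecule, this time of eight carbons and two nitrogens, and every bond in its skeleton is a single bond. At one end a primary amino group sits on a carbon that also carries a methyl group. That carbon is joined to C11, a methylene carbon, and one of the two hydrogens on C11 is H11. C11 is joined to N10, a secondary amine nitrogen with one hydrogen. N10 is joined to C4, which bears one hydrogen and a methyl group. C4 is joined to C2, which bears one hydrogen and two methyl groups.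

Again the right side sets the test. C2-H11 forms. C4-C2 breaks. C11-H11 breaks. H11 has gone from C11 to C2, and at the transition state the reacting atoms form a ring of five atoms: C11, H11, C2, C4 and N10. One product is propane, which is C2 with its two methyl groups and the former H11. The other product keeps everything else. C11-N10 rises to a double bond. C4-N10 is drawn single on both sides, with a formal plus on N10 and a formal minus on C4, and N10 keeps its hydrogen. The two charges cancel, and the fragment is neutral overall. The primary amino group and the carbon that bears it take part in none of these changes.

Lay the two drawings side by side. Each has one molecule on the left and two on the right. Each has one bond forming and two breaking, and in each one of the broken bonds joins carbon to carbon. Each gives off a piece of three carbons. The differences are just as plain. The first reaction carries oxygen and an alkene, the second nitrogen and a saturated skeleton. The first moves an oxygen from one carbon to another, the second moves a hydrogen from one carbon to another. The first ends in two uncharged products, the second in one uncharged product and one with separated formal charges. Those are claims about connectivity alone, and each one can be checked with a finger on the drawing.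

Checked against the two lists of changing bonds, one or more of the bonds that form or break in the second reaction end at a hydrogen atom, in the first reaction none does; both start from one molecule and end as more than one; the two are paired because their electronic barriers lie within 5.0 kcal/mol, their heavy atoms within three, they share no molecule and are not of one class.

The level is ωB97M-V/def2-TZVP on geometries from B3LYP-D3(BJ)/def2-SVP in the gas phase throughout; each barrier is counted from the minimum at the reactant end of the path. A frequency calculation at B3LYP-D3(BJ)/def2-SVP gives the zero-point and thermal terms; the temperature is 298.15 K.

The barrier of the first reaction, kind by kind, in kcal/mol: 86.6 (electronic energy), 82.4 (with zero-point energy), 82.7 (enthalpy), 82.5 (free energy, harmonic, 1 atm), 82.3 (free energy, low modes after Grimme, 1 M). The barrier of the second reaction, kind by kind, in kcal/mol: 84.3 (electronic energy), 78.5 (with zero-point energy), 79.0 (enthalpy), 78.0 (free energy, harmonic, 1 atm), 77.8 (free energy, low modes after Grimme, 1 M).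

Count the left sides again: one molecule stands on each. Moving the standard state from 1 atm to 1 M leaves both free-energy barriers as they are: in each reaction one species goes in and one saddle point comes out. The low modes' treatment after Grimme moves the first reaction's barrier by -0.2 and the second's by -0.2 kcal/mol in the last step, apart from the standard state.

In electronic energy the first reaction's barrier is the higher by 2.3 kcal/mol, in free energy (low modes after Grimme, 1 M) by 4.5 kcal/mol: the gap has grown by 2.2 kcal/mol. Zero-point energy gives +1.6, the step to enthalpy -0.2, the step to free energy +0.8 and the last step 0.0 kcal/mol to the first reaction's barrier less the second's: in sum +2.2 kcal/mol, from +2.3 kcal/mol in electronic energy to +4.5 kcal/mol in free energy (low modes after Grimme, 1 M); a plus raises the first reaction's barrier against the second's. Of the four steps zero-point energy moves the gap most; in 81 of every 100 pairs of this kind (a hydrogen at the changing bonds in one reaction alone; both from one molecule to more than one) drawn as this one is, computed alike, in which one step leads at all, the same step leads. Zero-point energy shifts the second reaction's barrier by -5.8 and the first reaction's by -4.2 kcal/mol; 1.6 kcal/mol lies between the two steps, and the lower one is the second reaction's.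

In the diamine of the second reaction, C11-H11 sits on the methylene carbon between N10 and the carbon that bears the primary amino group. Above 2,500 cm-1 the first reaction has twelve modes in the reactant and twelve at the saddle point, the second twenty and nineteen; in both the first count equals the number of bonds to hydrogen atoms; the second reaction has one such mode fewer at its saddle point and one bond to hydrogen that breaks, C11-H11; the first reaction has none fewer and none that breaks.

The hydroperoxide's hydrogens sit on carbon and oxygen and the diamine's on carbon and nitrogen; with the stretches of those bonds set apart from everything else, of the two zero-point steps the modes above 2,500 cm-1 give +0.7 in the first reaction and -4.5 kcal/mol in the second, 5.2 kcal/mol apart, the lower in the second reaction; all other modes together give -4.9 in the first and -1.3 kcal/mol in the second.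

The diamine hands a hydrogen from one carbon to another, and in this pair, as in 82 of 100 of its kind, the lower zero-point step is that of the reaction with a hydrogen among the atoms whose bonds form or break; here every pair of the kind is counted, whichever step leads, and only the two zero-point steps are compared. Stretches of bonds to hydrogen make up the modes above 2,500 cm-1; the second reaction's saddle point has one such stretch fewer than the reactant, that of the bond to hydrogen that breaks, and that stretch's zero-point energy comes off the barrier; the modes above 2,500 cm-1 put 5.2 kcal/mol between the two zero-point steps, and all other modes together take back 3.6 kcal/mol of it.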